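Take the bonds that have to be made and broken in `C[SiH:5](C)[O:3]/[CH:6]=[CH:7]\[C:2](c1ccc(Br)cc1)=[O:1]>>C[SiH:5](C)[O:1]/[C:2](c1ccc(Br)cc1)=[CH:7]\[CH:6]=[O:3]`. As drawn, from left to right, this step is a 1,5-shift of a silyl group between the two oxygens of a silyl enol ether of a 1,3-dicarbonyl compound. Start at silicon: O1-Si5 forms and O3-Si5 breaks. Every other change along the chain is a change of bond order.

What does the reactant carry at its reacting atoms? Si5 bears two methyl groups and one hydrogen, and O3 joins it to the chain. O3 stands on C6, and C6 bears one hydrogen and a double bond to C7. C7 also bears one hydrogen and is joined by a single bond to C2. C2 is a ketone carbon: it carries the double bond to O1 and a phenyl ring with bromine para to C2. Across the double bond, as drawn, O3 and C2 stand on the same side.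

What tells the two ends of the chain apart? C2 bears the aryl ring and C6 bears a hydrogen, and you can follow silicon by that difference.

And what happens between the two oxygens? O1-C2 drops to a single bond, C2-C7 rises to a double bond, C7-C6 drops to a single bond, and C6-O3 rises to a double bond. The methyl groups and the hydrogen stay on Si5, and the aryl ring stays on C2.

New in the product are the silyl ether at O1, the double bond C2-C7 with O1 and C6 on the same side, and an aldehyde group at C6.

Electronic energies in the gas phase, barriers from the reactant at its lowest located minimum; both levels on geometries from B3LYP-D3(BJ)/def2-SVP. From B3LYP-D3(BJ)/def2-SVP to B3LYP-D3(BJ)/def2-TZVP this step's barrier goes from 8.0 kcal/mol to 8.4 kcal/mol: by +0.4 kcal/mol. Eight of ten of the 100 steps of its class computed alike show a move between +0.2 kcal/mol and +1.4 kcal/mol, with a median of +0.7 kcal/mol: this step lies inside that span. What to allow for on a next step of this class computed alike: 0.7 kcal/mol around the barrier at B3LYP-D3(BJ)/def2-SVP with the class's median added, as in eight of ten or more of these steps. For this step too the sum came within the allowance: 8.7 kcal/mol, 0.3 kcal/mol from its barrier at B3LYP-D3(BJ)/def2-TZVP; without the median added the miss is 0.4 kcal/mol; this step is itself among the 100 steps counted.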